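Question: how does the four-centre exchange between `C/C=C\N` and `C=CNO` run along its path, and how high is its barrier?

Start with the groups as drawn in `C/[CH:5]=[CH:2]\N.C=[CH:9][NH:4]O>>C=[CH:9][C@@H:5](C)[C@@H:2](N)[NH:4]O`. In the enamine partner, C5 carries a methyl group and C2 carries an amino group, and a double bond joins the two carbons. In the other partner, N4 carries a hydroxyl group and is tied to C9, which is the inner carbon of a vinyl group. In the product `C=[CH:9][C@@H:5](C)[C@@H:2](N)[NH:4]O` the vinyl group sits on C5 and the hydroxylamine nitrogen sits on C2. The new bond C5-C9 forms. The new bond C2-N4 forms as well. The bond N4-C9 breaks. The link C2-C5 drops to a single bond. The reacting atoms C5, C9, N4 and C2 make a ring of four atoms at the transition state.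

What would one expect from these structures alone? The forecaster reasoned that a neutral exchange through four centres should be costly. It reasoned that the amino group on C2 pushes electron density toward C5, so that C5 could begin to bond to C9. The forecaster thought that positive charge growing on C2 would then draw N4 across while N4-C9 stretches. From this the forecaster concluded that C5-C9 would change before N4-C9. The forecaster pictured a path in two stages, a carbon-carbon bonding stage that would be succeeded by a migration of nitrogen. The saddle point was expected to be central.

Now the path itself, from the reactant end onward. Two conventions are needed: unless something else is named, an energy here is an electronic energy at B3LYP-D3(BJ)/def2-SVP in the gas phase, and a barrier is counted from the complex of the two partners. Further, by bond order is meant the Wiberg bond order in the IAO basis, by charge the IAO charge. The thing to look at near the start of the stretch is how the three distances in the ring compare: at 25% of the stretch of the path in which the bonds change the electronic energy at B3LYP-D3(BJ)/def2-SVP in the gas phase is 41.4 kcal/mol above the complex of the two partners, with C5-C9 at 1.95 Å (bond order 0.41), C2-N4 at 2.35 Å (0.08), N4-C9 at 1.46 Å (0.98).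

Where on this stretch is the top? In the calculation, the transition state lies at 52% of the stretch of the path in which the bonds change. On its character, the blind forecast that the transition state would be central holds: judged by how far the bond changes have come, the transition state is central. The climb to that top amounts to a barrier in electronic energy above the complex of the two partners at B3LYP-D3(BJ)/def2-SVP in the gas phase that comes to 51.6 kcal/mol. A single-point energy on the same geometry yields a barrier in electronic energy above the complex of the two partners at ωB97M-V/def2-TZVP//B3LYP-D3(BJ)/def2-SVP in the gas phase that comes to 51.2 kcal/mol. For the height, the blind forecast of 38.0 kcal/mol for the barrier in electronic energy above the complex of the two partners at B3LYP-D3(BJ)/def2-SVP in the gas phase lies 13.6 kcal/mol under the calculated value.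

Do the bonds change one by one? The carbon-carbon bond comes up for inspection at once: C5-C9 is half changed at 29% of the stretch of the path in which the bonds change. For the bond from nitrogen to the enamine carbon, C2-N4 is half changed at 53% of that stretch. For the bond to the vinyl carbon, N4-C9 is half changed at 73% of that stretch. Concerning the sequence, the blind forecast that C5-C9 would change before N4-C9 along the path holds: along the path N4-C9 lags behind C5-C9. The forecast that the path would run in two stages does not hold: the path has a single stage.

What remains is the product end, where the interest lies in the bond from nitrogen to the vinyl carbon and in the two new bonds of the ring: at 97% of the stretch of the path in which the bonds change the electronic energy at B3LYP-D3(BJ)/def2-SVP in the gas phase is 21.6 kcal/mol above the complex of the two partners, with C5-C9 at 1.52 Å (bond order 0.99), C2-N4 at 1.51 Å (0.90), N4-C9 at 2.17 Å (0.11).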